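Reactant end of the path, two molecules, every drawn bond still in place: `C[C:7](=[O:3])[C:4](C1CCCC1)=[C:6]=[O:5].C[CH:10]=[O:2]>>C[C:7]1=[C:4](C2CCCC2)[C:6](=[O:5])[O:2][C@@H:10](C)[O:3]1`. As drawn, from left to right, this step is a [4+2] cycloaddition of an alpha-oxoketene with a carbonyl compound to a 1,3-dioxin-4-one.

Left side first. The alpha-oxoketene has a methyl group and the carbonyl oxygen O3 on C7. C7 is joined to C4, which bears the cyclopentyl group. C4 is double-bonded to C6, and C6 is double-bonded to O5, so C6 has two double bonds. The carbonyl compound has a methyl group and one hydrogen on C10, and C10 is double-bonded to O2.

Now the right side. The drawn product has a six-membered ring that carries the cyclopentyl group. Going round it by labels: O3, C7, C4, C6, O2, C10, then back to O3. O3, C7, C4 and C6 come from the alpha-oxoketene; O2 and C10 come from the carbonyl compound. O5 stays outside the ring, as the carbonyl oxygen on C6. The methyl group stays on C7 and the cyclopentyl group on C4. C10 now holds both O2 and O3, and it is drawn as a stereocentre.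

Two bonds form: O3-C10 and C6-O2. Comparing the two sides as drawn, C7-C4 rises to a double bond. O3-C7 drops to a single bond, C4-C6 drops to a single bond, and C10-O2 drops to a single bond.

That is the bookkeeping from the drawings. Now the calculation, and the conventions for these notes go down here. Barriers are counted from the complex of the two partners; unless something else is named they are given in electronic energy, in the gas phase, at B3LYP-D3(BJ)/def2-SVP. Bond orders are Wiberg bond orders in the IAO basis.

Where does the transition state lie? The transition state comes at 33% of the stretch of the path in which the bonds change. Judged by how far the bond changes have come, the transition state is early. The path runs in two stages through a single transition state, with no minimum between them.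

How high does that transition state stand? The calculation gives a barrier in electronic energy above the complex of the two partners at B3LYP-D3(BJ)/def2-SVP in the gas phase that comes to 8.1 kcal/mol. Beside it stands a barrier in electronic energy above the complex of the two partners at ωB97M-V/def2-TZVP//B3LYP-D3(BJ)/def2-SVP in the gas phase that comes to 11.6 kcal/mol.

Watching O3 against C10 and C6 against O2, at 50% of the stretch of the path in which the bonds change the electronic energy at B3LYP-D3(BJ)/def2-SVP in the gas phase is 6.4 kcal/mol above the complex of the two partners, with O3-C10 at 2.04 Å (bond order 0.29), C6-O2 at 1.86 Å (0.40). Same atoms once more, O3 with C10 and C6 with O2: at 100% of that stretch the energy is -23.3 kcal/mol, with O3-C10 at 1.44 Å (bond order 0.89), C6-O2 at 1.40 Å (0.94).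

At 100% of that stretch the path is not yet at its end: the energy there lies 5.8 kcal/mol above the minimum at the product end of the path. The step carries a reaction energy of -29.1 kcal/mol in electronic energy between the minima at the two ends of the path at B3LYP-D3(BJ)/def2-SVP in the gas phase.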